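Which bonds change in the step `Clc1cccc([CH2:3][CH2:6][O:9][CH:8]=[O:1])c1>>[OH:1][CH:8]=[O:9].Clc1cccc([CH:3]=[CH2:6])c1`, how high is its barrier, and what margin does that leave for a further reaction of its class?

As drawn, from left to right, this step is an ester pyrolysis (syn elimination of an acid from a carboxylic or carbonic ester).

The ring of atoms in which the bonds change has six members at the saddle point, running C3, C6, O9, C8, O1, H3 and back to C3. The reactant `[O:1]=[CH:8][O:9][CH2:6][CH2:3]c1cccc(Cl)c1` is an open chain: a formate ester whose alcohol part is a two-carbon unit carrying a benzene ring, with a chlorine meta to that side chain. C3 is the carbon attached to the benzene ring, and it also bears H3, one further hydrogen and C6. C6 is a methylene carbon bonded to O9, the ester oxygen. O9 is bonded to C8, the formyl carbon, which bears one hydrogen and the doubly bonded carbonyl oxygen O1. The aryl group at C3 is the only substituent on the two-carbon unit; the benzene ring and its chlorine stand outside the bonds that change.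

Two bonds break, and they stand on neighbouring carbons: H3-C3 at the carbon bearing the benzene ring, and C6-O9 at the methylene carbon. One bond forms, H3-O1. Three further bonds change their order: C3-C6 rises to a double bond, O9-C8 rises to a double bond, and C8-O1 drops to a single bond. The one molecule gives two. These are `[O:9]=[CH:8][OH:1]`, formic acid, in which O1 bears the former H3 and O9 is the carbonyl oxygen, and `[CH2:6]=[CH:3]c1cccc(Cl)c1`, a meta-chlorinated styrene, in which C3 bears the benzene ring and one hydrogen and C6 is a methylene end.

B3LYP-D3(BJ)/def2-SVP, gas phase, for energies, geometries and harmonic frequencies alike; in this class one molecule passes through the saddle point, and both barriers count from the reactant at its lowest located minimum.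

Vibrations keep half a quantum each even at absolute zero: the zero-point energy; its change on the way to the saddle point goes into the barrier.

A correction of -4.7 kcal/mol leads from 45.7 kcal/mol in electronic energy to 41.0 kcal/mol with zero-point energy.

Four in five of 208 counted reactions of the class show a correction from -5.1 kcal/mol to -4.2 kcal/mol, median -4.7 kcal/mol.

Taking 4.7 kcal/mol off the electronic barrier of each of these reactions gave the one with zero-point energy to within 0.5 kcal/mol in at least four cases in five: the margin to keep.

Here: 45.7 kcal/mol less 4.7 kcal/mol leaves 41.0 kcal/mol, against 41.0 kcal/mol computed: 0.0 kcal/mol apart, inside the margin.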